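`COB(OC)[C@@H:3]1[CH:9]=[CH:2][CH2:6]1`

A dimethoxyboryl group sits on C3 in `COB(OC)[C@@H:3]1[CH:9]=[CH:2][CH2:6]1>>COB(OC)/[CH:3]=[CH:9]/[CH:2]=[CH2:6]`.

As drawn, from left to right, this step is an electrocyclic ring opening of a cyclobutene.

What surrounds the carbon that carries boron? Boron is bonded to C3 and to two methoxy oxygens, and no formal charge is drawn anywhere in the molecule. C3 also bears one hydrogen and is the one stereocentre of the reactant as drawn. Its neighbours in the ring are C9 and C6.

What do the other ring carbons carry? C9 and C2 each bear one hydrogen and share the double bond of the ring. C6 is a methylene carbon, bonded to C2 and to C3, with two hydrogens and no further substituent. The ring holds four carbons, and the boron group is its one substituent.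

Does anything enter or leave? The step has one molecule on each side, and the two are isomers.

Which bonds change? The ring bond C3-C6 breaks. C3-C9, a single bond in the reactant, rises to a double bond. C2-C6, also single as drawn, rises to a double bond. C9-C2, the double bond of the ring, drops to a single bond. The bonds to boron, oxygen and hydrogen stand on neither list of changes: the dimethoxyboryl group remains on C3, and each hydrogen remains on its carbon.

What is new in the product? It is an open chain of four carbons, a diene. Boron sits at one end, on C3, which now bears one hydrogen and a double bond to C9. The other end, C6, is a methylene carbon doubly bonded to C2. The boron group and C2 stand trans across C3-C9 as drawn, and the stereocentre of the reactant is gone.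

In this class one molecule passes through the saddle point; level, geometries and harmonic frequencies: B3LYP-D3(BJ)/def2-SVP; an ideal gas, 298.15 K, 1 atm; barriers count from the reactant at its lowest located minimum.

From electronic to Gibbs free energy a barrier adds three changes: zero-point energy, thermal enthalpy, and entropy times minus the temperature.

This reaction's barrier: 31.0 kcal/mol in electronic energy, 29.8 kcal/mol in free energy; the correction is -1.2 kcal/mol.

208 reactions counted for the class: a median correction of -1.8 kcal/mol, four in five between -2.5 kcal/mol and -1.3 kcal/mol; here it lies over that range.

What to try on a further reaction of the class: take off 1.8 kcal/mol, allow a margin of 0.7 kcal/mol; at least four cases in five stayed inside that.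

31.0 kcal/mol less 1.8 kcal/mol leaves 29.2 kcal/mol; computed: 29.8 kcal/mol; the gap, 0.6 kcal/mol, lies inside the margin; the margin is the longer of that range's two sides from the median, so a reaction beyond the end nearer the median can still lie inside it.

How often such an estimate holds was counted on some computed cases of the class; for further cases it may hold less often.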